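In `O=C1CC[N+:1](=[CH2:4])[N-:3]1.CN(C)C(=O)C[C:7]#[CH:6]>>CN(C)C(=O)C[C:7]1=[CH:6][N:3]2C(=O)CC[N:1]2[CH2:4]1`, the bonds that have to be made are C4-C7 and N3-C6, and the drawing has no bond that is lost altogether. The step drawn here, read from left to right, is a 1,3-dipolar cycloaddition of an azomethine imine to an alkyne. The C4-N1 double bond drops to a single bond, and the C7-C6 triple bond drops to a double bond. The azomethine imine `[CH2:4]=[N+:1]1CCC(=O)[N-:3]1` is built on a five-membered ring holding two adjacent nitrogens, two methylene carbons and a carbonyl carbon. Its N1 carries the formal positive charge and is joined by a double bond to the exocyclic methylene carbon C4; it is also bonded to one ring methylene. Its N3 carries the formal negative charge and stands between N1 and the carbonyl carbon. The alkyne `[CH:6]#[C:7]CC(=O)N(C)C` is terminal: C6 carries one hydrogen, and C7 carries a methylene linker to the carbonyl carbon of a dimethylamide group. The product `CN(C)C(=O)C[C:7]1=[CH:6][N:3]2C(=O)CC[N:1]2[CH2:4]1` has a new five-membered ring, fused to the old ring through the nitrogen-nitrogen bond. C4 now bears N1 and C7 beside its two hydrogens; C6 bears N3 and its hydrogen and is double-bonded to C7; N1 and N3 carry no formal charge. The geometries come from B3LYP-D3(BJ)/def2-SVP; the barriers, electronic energies in the gas phase, count from the separated molecules. 3.6 kcal/mol at B3LYP-D3(BJ)/def2-SVP, 8.6 kcal/mol at B3LYP-D3(BJ)/def2-TZVP: this step's barrier moves by +5.0 kcal/mol between the two. In its class 392 steps are computed alike, median move +4.2 kcal/mol; eight of ten are found in the span from +3.2 kcal/mol to +5.2 kcal/mol: this step lies inside that span. The class's median added to the barrier at B3LYP-D3(BJ)/def2-SVP estimates the barrier at B3LYP-D3(BJ)/def2-TZVP for a next step computed alike, 1.0 kcal/mol being the allowance: for eight of ten or more of the counted steps the allowance was enough. By themselves this step's two barriers differ by 5.0 kcal/mol; the sum with the median is 7.8 kcal/mol, 0.8 kcal/mol the distance left: within the allowance. This step belongs to the 392 steps counted.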